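In the reactant `C=C(C)[N:2](N)[CH2:8][CH2:3]C` the nitrogen N2 carries three groups: an amino group, an isopropenyl group and a propyl chain. The chain is attached through C8, a methylene carbon that bears H8 and is bonded to the next methylene carbon, C3, which in turn holds the terminal methyl group. The products are `[H]/[C-:8]=[N+:2](\N)C(=C)C` and `C[CH3:3]`. Set side by side, the drawings show what has to change. C8-C3 breaks, C8-H8 breaks, and C3-H8 forms, so that C3 and its methyl group appear as ethane. C8 keeps one hydrogen and N2 as its neighbours and is drawn with a negative formal charge, doubly bonded to a positively charged N2. The three reacting atoms C8, H8 and C3 form a ring of three atoms at the transition state.

The forecaster reasoned that the step is the reverse of a carbene insertion into a carbon-hydrogen bond. It reasoned that the nitrogen lone pair would support the divalent carbon, and that such a step should nonetheless be strongly uphill and carry a very high barrier. The forecaster judged that a transition state for so uphill a step should look like the product, with the carbon-carbon bond stretched beyond meaningful bonding. H8 was expected to bridge the two carbons while remaining closer to C8. The forecaster argued that a carbon-carbon bond stretched so much would keep little of its bond order, whereas a bridging carbon-hydrogen bond would retain a fair share of its own. The forecaster concluded that the carbon-carbon cleavage should be the more advanced of the two breaking bonds.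

The geometry of the triangle comes next. The calculation gives 1.46 Å for C3-H8 and 1.19 Å for C8-H8 and 2.31 Å for C8-C3 at the transition state. On the breaking bond to hydrogen: the forecast of 1.45 Å for C8-H8 came out 0.26 Å too long. On the breaking bond between the two carbons: the forecast of 2.15 Å for C8-C3 came out 0.16 Å too short.

How far has each bond changed at the saddle point? Here by bond order is meant the Wiberg bond order in the IAO basis, by charge the IAO charge, at B3LYP-D3(BJ)/def2-SVP on the data set's geometries. The calculation gives a bond order of 0.52 for C8-C3 at the transition state and a bond order of 0.66 for C8-H8. On how far each has come: C8-C3 stands at 48% of its change in bond order, and C8-H8 stands at 30% of its change in bond order. C8-C3 thus keeps more of its bond order than the forecaster expected. On these two breaking bonds: the blind forecast that C8-C3 would be further along than C8-H8 at the transition state holds: at the transition state, C8-C3 is further along than C8-H8. For the forming bond, C3-H8 stands at 29% of its change in bond order at the transition state. For the bond from C8 to nitrogen the calculation gives a bond order of 1.28 for C8-N2. Over the whole triangle, on average the three forming and breaking bonds stand at 36% of their change in bond order, and the saddle point is early. By bond order, it lies earlier than the product-like transition state that the forecaster expected. The calculation also assigns a synchronicity of 0.83 at the transition state.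

Which atoms of the triangle hold the charge? The calculation finds a charge of -0.29 e on C8 at the transition state, a charge of -0.34 e on C3 and a charge of 0.18 e on H8.

The energies remain. For these, unless something else is named, an energy here is an electronic energy at B3LYP-D3/TZVP in the gas phase, and a barrier is counted from the reactant as the data set optimised it on its own. The RGD1 data set reports no path followed from this saddle point at a DFT level; it assigned the saddle point to this reaction with a trained classifier; the energies, at B3LYP-D3/TZVP, are the set's own, and the bond orders and charges are ours, at B3LYP-D3(BJ)/def2-SVP on the set's geometries. The calculation gives a 74.4 kcal/mol barrier in electronic energy at B3LYP-D3/TZVP in the gas phase (above the reactant as the data set optimised it on its own). On the height of the barrier: the blind forecast of 78.0 kcal/mol for the barrier in electronic energy at B3LYP-D3/TZVP in the gas phase (above the reactant as the data set optimised it on its own) came out 3.6 kcal/mol too high. For the two sides the calculation gives a 52.4 kcal/mol reaction energy in electronic energy at B3LYP-D3/TZVP in the gas phase (between the molecules of the two sides, each as the data set optimised it on its own). For the way back, in which ethane and the nitrogen-bearing fragment recombine, the calculation gives a reverse barrier of 22.0 kcal/mol in electronic energy at B3LYP-D3/TZVP in the gas phase (above the separate products, each as the data set optimised it on its own).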